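The case begins with the drawn structure `COc1ccc(-c2oc(C3CC3)nc2C)cc1S(=O)(=O)[CH2:5][C@@H:1]1[CH2:2][CH2:4][C@H:7]([OH:8])[CH2:6][CH2:3]1`. At its far end a methoxy group sits on a benzene ring. That ring also carries an oxazole, which bears a cyclopropyl group and a methyl group, and, on the carbon beside the methoxy group, a sulfonyl group. From sulfur the walk passes through the methylene carbon C5 to C1, and there it enters the saturated ring C1-C2-C4-C7-C6-C3. Across this ring from C1, the carbon C7 carries the hydroxyl oxygen O8. No bond forms or breaks along the path, and start and end are drawn alike. What happens here is a cyclohexane ring passing out of its chair. The moving part is the ring alone, with the sulfonyl chain on C1 and the hydroxyl group on C7 as its substituents. The origin of both energies and geometries is OrbMol v2, a neural network potential. The drawing fixes the configuration at C1 and C7, yet it leaves the fold of the ring open. Where do C5 and O8 stand at the start? What shape does the ring reach at the end, how far is it puckered on the way, and what does the passage cost? In the chair, C5 on C1 is equatorial and O8 on C7 is axial. The path starts from this chair, which need not be the lower one. The two minima are a chair and a twist-boat. The total pucker of the ring reads 0.59 Å at the top, against 0.57 Å in the chair and 0.79 Å in the twist-boat. The potential imitates ωB97M-V/def2-TZVPD. All the energies of this case come from that single treatment of the isolated molecule. Barriers start from the starting minimum, as gas-phase electronic energy, save where noted. The path from the chair crosses a saddle point 11.2 kcal/mol above the start in electronic energy, and the same crossing carries a free energy barrier of 11.5 kcal/mol at 298 K (low modes after Grimme). A single initial conformer underlies the barrier. Counted from the start, the final form is 6.0 kcal/mol higher in electronic energy. The twist-boat sits behind a barrier of 5.2 kcal/mol in electronic energy for the way back. In free energy at 298 K, end minus start is 6.0 kcal/mol. Other ways out of this chair, and the other chair, were not computed.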